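The step `C=C(O)[C:8](=O)[C:3](=[O:5])[N:4](C)N>>[O+:5]#[C-:3].C=C(O)[C:8](=O)[N:4](C)N` has two carbonyl carbons side by side at its reacting centre, C8 and C3, with the nitrogen N4 bound to C3. Its class: steps of two public data sets, computed anew, in which bonds between the same elements form, break and change their order in the same pattern. The reactant `C=C(O)[C:8](=O)[C:3](=[O:5])[N:4](C)N` is an open chain with no ring. At one end stands a terminal methylene group, doubly bonded to a carbon that carries a hydroxyl group, and that carbon is attached to C8. C8 carries a ketone oxygen and is singly bonded to C3. C3 is doubly bonded to its own carbonyl oxygen, O5, and its remaining neighbour is N4. N4 bears a methyl group and an amino group, so its three neighbours are C3, the methyl carbon and the amino nitrogen, and it carries no hydrogen itself. Two bonds break, both at C3: C8-C3 and N4-C3. One bond forms: N4-C8. C3-O5 is drawn as a double bond in the reactant and as a triple bond in the product `[C-:3]#[O+:5]`, carbon monoxide, which is drawn with a negative formal charge on C3 and a positive formal charge on O5. In the other product, `C=C(O)[C:8](=O)[N:4](C)N`, the new bond joins N4 directly to C8, so C8 now bears the nitrogen, its ketone oxygen and the hydroxyl-bearing vinyl carbon, and the carbonyl group at C8 has become that of an amide. At the saddle point three of the four labelled atoms, C3, C8 and N4, form a ring, and C3-O5 lies outside it.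

Barriers from the minimum at the reactant end of the path, in electronic energy, in the gas phase, on geometries optimised at B3LYP-D3(BJ)/def2-SVP. Between B3LYP/def2-SVP and B3LYP-D3(BJ)/def2-SVP this step's barrier moves by -1.2 kcal/mol: from 63.3 kcal/mol to 62.1 kcal/mol. Among the 58 steps of its class computed alike the median move is -0.6 kcal/mol; between -1.3 kcal/mol and -0.1 kcal/mol lie eight of ten: this step lies inside that span. Add the class's median to a barrier at B3LYP/def2-SVP: in eight of ten or more of these steps the sum lay within 0.7 kcal/mol of the barrier at B3LYP-D3(BJ)/def2-SVP; on a next step of the class allow for as much. This step's own sum, 62.7 kcal/mol, misses its barrier at B3LYP-D3(BJ)/def2-SVP by 0.6 kcal/mol: within the allowance; with nothing added the two barriers lie 1.2 kcal/mol apart; this step is one of the 58 steps counted.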